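Let us start with what the drawing gives us. On the left of the board stands the dipole `[CH2:1]=[N+:6]1CCC(=O)[N-:7]1`: a methylene end C1 on the cationic nitrogen N6, with the anionic nitrogen N7 bonded to N6 and to the carbonyl carbon. Beside it stands the alkene `[CH2:3]=[CH:8]C(OC)OC`, with C3 as a plain methylene end and C8 carrying the dimethoxymethyl group. We write the whole step as `O=C1CC[N+:6](=[CH2:1])[N-:7]1.COC(OC)[CH:8]=[CH2:3]>>COC(OC)[C@H:8]1[CH2:1][N:6]2CCC(=O)[N:7]2[CH2:3]1`, and two bonds form in it, C1-C8 and N7-C3. In the partner reaction the alkene is `[CH2:3]=[CH:8]CCC`, and the same carbon C8 carries a propyl group instead. The dipole stays as it is. So the one change sits directly on an atom that gains a bond.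

What might that change do? The forecaster reasoned that a propyl group would stabilize positive character developing at C8 but would offer little else. The forecaster expected the two oxygens of the other group to disfavor that build-up slightly through induction. The forecaster argued that their lone pairs would make an attractive contact with C1 and N6. It judged that a saturated chain could offer no such contact. It judged this contact to be worth more than the inductive penalty. It expected the dimethoxymethyl member to have the lower barrier and guessed a size for the gap.

The setting, unless another is named: electronic energy, ωB97M-V/def2-TZVP//B3LYP-D3(BJ)/def2-SVP, the gas phase, with a barrier measured from the separated molecules. The members are compared by their endo transition states, and the exo ones are left out. On the order of the two barriers, the blind forecast that the dimethoxymethyl member would have the lower barrier holds: the barrier in electronic energy above the separated molecules at ωB97M-V/def2-TZVP//B3LYP-D3(BJ)/def2-SVP in the gas phase for the dimethoxymethyl member, 8.7 kcal/mol, is lower than that for the propyl member, 11.9 kcal/mol. The blind forecast of 1.5 kcal/mol for the gap by which the dimethoxymethyl member would lie below the other, both barriers taken in electronic energy above the separated molecules at ωB97M-V/def2-TZVP//B3LYP-D3(BJ)/def2-SVP in the gas phase, came out 1.7 kcal/mol too small, which counts as a hit. Put as one figure in the calculation, the barrier in electronic energy above the separated molecules at ωB97M-V/def2-TZVP//B3LYP-D3(BJ)/def2-SVP in the gas phase of the dimethoxymethyl member lies 3.2 kcal/mol below that of the propyl member.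

Now we take up the transition states of the two members, beginning at C8, the atom where the two alkenes differ. By bond order is meant the Wiberg bond order in the IAO basis, by charge the IAO charge, at B3LYP-D3(BJ)/def2-SVP. At this carbon, the charge on C8 at the transition state of the dimethoxymethyl member, -0.20 e, is more negative than that at the transition state of the propyl member, -0.16 e. The bond that C8 forms is C1-C8, and its partner in the same step is N7-C3. These two bonds, with the charges on C1, N7 and C3, come next on the board. The two members are about the same in the mean share of their change in bond order that the two forming bonds have made, the charge on C1, the charge on N7, the charge on C3 and the synchronicity, all at the transition state. As for the place of the saddle point on the path, the transition state is early in both members.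

Now the far end of the path, with `COC(OC)[C@H]1CN2CCC(=O)N2C1` on one side of the board and `CCC[C@H]1CN2CCC(=O)N2C1` on the other. For these two products, the reaction energy in electronic energy between the separate, relaxed molecules of the two sides at ωB97M-V/def2-TZVP//B3LYP-D3(BJ)/def2-SVP in the gas phase for the propyl member, -45.2 kcal/mol, and that for the dimethoxymethyl member, -45.9 kcal/mol, are about the same. For a last comparison we turn to the geometry step of the calculation, where the barrier in electronic energy above the separated molecules at B3LYP-D3(BJ)/def2-SVP in the gas phase for the propyl member, 7.2 kcal/mol, is higher than that for the dimethoxymethyl member, 2.9 kcal/mol.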